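Trust only what can be checked, and start with the drawing. The step as drawn is `C=CC/[N+:8]([O-:1])=[CH:5]/c1ccccc1.C[C:4]#[CH:3]>>C=CC[N:8]1[O:1][C:4](C)=[CH:3][C@H:5]1c1ccccc1`. Look at the atoms that react. C5 carries a phenyl ring and one hydrogen and stands double-bonded to N8. N8 carries a formal positive charge and an allyl group, and O1, on N8, carries a formal negative charge. In the other partner, `[CH:3]#[C:4]C`, C3 is the alkyne end with a hydrogen, and C4 carries the methyl group. The step drawn here, read from left to right, is a 1,3-dipolar cycloaddition of a nitrone to an alkyne.

The drawing demands two new bonds: C5-C3 forms and O1-C4 forms. C5-N8 drops to a single bond. C3-C4 is drawn triple on the left and double on the right. The formal charges on N8 and O1 are gone on the right. The allyl group keeps its carbon-carbon double bond as drawn. The right-hand structure, `C=CC[N:8]1[O:1][C:4](C)=[CH:3][C@H:5]1c1ccccc1`, holds a five-membered ring, with O1 between N8 and C4, and C3 between C4 and C5. The phenyl ring stays on C5 and the methyl group on C4.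

Distances and energies lie outside the drawing, and these come from the calculation. What follows is electronic energy at B3LYP-D3(BJ)/def2-SVP in the gas phase, with each barrier counted from the complex of the two partners, wherever nothing else is named. In the same way, by bond order is meant the Wiberg bond order in the IAO basis.

Take C5 and C3, and with them O1 and C4: how far apart do the calculated structures put these pairs on the climb, and at what energy? The point at 26% of the stretch of the path in which the bonds change has an electronic energy at B3LYP-D3(BJ)/def2-SVP in the gas phase of 17.9 kcal/mol above the complex of the two partners, with 2.32 Å for C5-C3 (bond order 0.19), 2.25 Å for O1-C4 (0.17).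

Where does the transition state lie? The transition state comes at 40% of the stretch of the path in which the bonds change. And how high does that saddle point stand? The calculation gives a barrier that comes to 20.2 kcal/mol in electronic energy above the complex of the two partners at B3LYP-D3(BJ)/def2-SVP in the gas phase. Beside it stands a barrier that comes to 22.8 kcal/mol in electronic energy above the complex of the two partners at ωB97M-V/def2-TZVP//B3LYP-D3(BJ)/def2-SVP in the gas phase. How much of the change in bond order has been made at that saddle point? At the transition state the two forming bonds stand, on average, at 33% of their change in bond order; under 40% counts as early and over 60% as late, so it is early; the per cent of the stretch measures something else, the place on the way. Along the path the bonds change in one stage.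

The test of the drawing lies in C5-C3 and O1-C4. What have they become when the stretch runs out? The point at 100% of the stretch of the path in which the bonds change has an electronic energy at B3LYP-D3(BJ)/def2-SVP in the gas phase of 28.9 kcal/mol below the complex of the two partners, with 1.56 Å for C5-C3 (bond order 0.96), 1.43 Å for O1-C4 (0.98). And the path goes on beyond the point at 100% of that stretch: the energy there is still 7.8 kcal/mol above the minimum at the product end of the path. The step as drawn has a reaction energy of -36.7 kcal/mol in electronic energy between the minima at the two ends of the path at B3LYP-D3(BJ)/def2-SVP in the gas phase.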